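Which bonds change when this molecule rearranges, and what does the step come to?

Take the drawing first, and look at what sits on the reacting atoms: `C/[N:6]=[CH:7]/[O:5][C:9](=O)c1cccc(C(F)(F)F)c1>>C[N:6]([CH:7]=[O:5])[C:9](=O)c1cccc(C(F)(F)F)c1`. The step drawn here, read from left to right, is a Mumm rearrangement.

The reactant has a methyl group on N6 and one hydrogen on C7. N6 and C7 are joined by a double bond, and a single bond runs from C7 to O5. O5 stands between C7 and C9, and it is the oxygen that carries the acyl group. C9 is a carbonyl carbon, and its other substituent is a benzene ring with a trifluoromethyl group in the meta position. Counted along this chain, N6 and C9 are three bonds apart in the reactant.

The product is one molecule as well, with the same formula, and neither side has a formal charge. It is an imide: N6 carries the methyl group, C7 and C9, each by a single bond, and both of these carbons are carbonyl carbons. The new bond on the product side is N6-C9, and the bond that is gone is O5-C9. C7-O5 rises to a double bond. O5 is now the carbonyl oxygen of a formyl group, with C7 as its carbon and one hydrogen still on that carbon. C7-N6 drops to a single bond.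

Throughout this class one molecule becomes another; the level is B3LYP-D3(BJ)/def2-SVP in the gas phase, for geometries and harmonic frequencies too; each reaction energy is the difference between the reactant and the product, each at its lowest located minimum: what the product side has, less what the reactant side has; each species counts as an ideal gas at 1 atm, 298.15 K. A correction of +1.8 kcal/mol leads from this step's reaction energy of -18.2 kcal/mol in electronic energy to -16.4 kcal/mol in free energy. The number of molecules stays the same, so translation and nearly all rotation carry over: the entropy term alone comes to +1.0 kcal/mol; the remaining +0.8 kcal/mol of the correction comes from zero-point energy and thermal enthalpy. Whatever the class, over 14,077 computed steps in which one molecule becomes another, the largest with 26 non-hydrogen atoms, the corrections have their median at 0.0 kcal/mol; -1.7 kcal/mol to +2.8 kcal/mol holds four in five; for any such step of a class not counted here the electronic reaction energy stands as the estimate; margin 2.8 kcal/mol. Among 147 counted steps of this class the median correction is +1.7 kcal/mol; +1.0 kcal/mol to +2.3 kcal/mol holds four in five; this step lies inside that range. To estimate the reaction energy in free energy of a further step of this class, add 1.7 kcal/mol to its electronic reaction energy and allow 0.7 kcal/mol (how far that range reaches from its median); it is the correction's spread that the margin measures: how accurate the reaction energy is at this level is another matter. This step by the coarser rule: -18.2 kcal/mol unchanged, against -16.4 kcal/mol from the calculation, a gap of 1.8 kcal/mol, inside that rule's margin of 2.8 kcal/mol. The class's rule, worked likewise: -18.2 kcal/mol plus 1.7 kcal/mol gives -16.5 kcal/mol, 0.1 kcal/mol from the computed -16.4 kcal/mol, inside the class's margin of 0.7 kcal/mol; here the class's rule comes nearer.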